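Take a look at the reaction on the board, `Cl[C:9](=[CH2:7])[CH:3]=[O:8].C1CO[CH:4]=[CH:6]C1>>Cl[C:9]1=[CH:3][O:8][C@@H:4]2OCCC[C@@H:6]2[CH2:7]1`, and start with the groups on and next to the labelled atoms. What sits on C9? A chlorine, with two carbon neighbours: the methylene end C7, joined to C9 by a double bond, and the aldehyde carbon C3, which carries O8 as its carbonyl oxygen. So `[CH2:7]=[C:9](Cl)[CH:3]=[O:8]` has a chain of four atoms, C7, C9, C3 and O8, with a double bond at each end and a single bond in the middle.

What about the partner? You are looking at `[CH:6]1=[CH:4]OCCC1`, a ring of six atoms: one oxygen and five carbons. Its one double bond joins C4 and C6. C4 stands directly on the ring oxygen, and C6 stands on a ring methylene group.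

Now hold these up against the product, `Cl[C:9]1=[CH:3][O:8][C@@H:4]2OCCC[C@@H:6]2[CH2:7]1`. Which bonds are new? C7 is bonded to C6, and O8 is bonded to C4. Those two new bonds close one new ring: C7, C9, C3, O8, C4 and C6, six atoms in all. The chlorine is still on C9, and C9 now has its double bond to C3. C4 carries two oxygens, O8 and the oxygen of the old ring, and the two rings share the bond between C4 and C6.

What shape does the calculation find at the saddle point? There the reacting atoms form a ring of six atoms, and the arrangement is endo.

Energies are electronic, at B3LYP-D3(BJ)/def2-SVP; the barrier is counted from the complex of the two partners; each number in a solvent rests on single points at the gas-phase geometries and is set against the gas phase; 0.5 kcal/mol or less counts as about the same.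

The calculation gives a barrier of 21.5 kcal/mol in the gas phase.

The conductor-like model lowers the barrier by 3.6 kcal/mol in acetonitrile and lowers it by 1.8 kcal/mol in toluene.

SMD lowers the barrier by 3.4 kcal/mol in acetonitrile and lowers it by 1.4 kcal/mol in toluene.

The conductor-like model and SMD lie within 0.5 kcal/mol of each other in the barrier, for each solvent.

Charges are IAO charges.

As drawn, the labelled atoms are the methylene carbon C7, the chlorine-bearing C9, the aldehyde carbon C3 and its oxygen O8 in one partner, and the ring carbons C4 and C6 in the other; C7-C6 and O8-C4 form, C9-C3 rises to a double bond, and C7-C9, C3-O8 and C6-C4 each drop to a single bond.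

At the transition state the labelled atoms bear about as much charge, signs aside, as at the reactant end of the path.

Take 100 steps computed alike whose labelled atoms bear about as much charge, signs aside, at the transition state: acetonitrile in the conductor-like model lowers the barrier in 51 of them, leaves it about the same in 33 and raises it in 16; this step is among the 51 with the lower barrier; in SMD acetonitrile lowers this step's barrier.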